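Start with the groups, from the drawing: `Clc1ccc([C@H:8]2[CH:6]=[CH:2][O:5]2)cc1>>Clc1ccc(/[CH:8]=[CH:6]\[CH:2]=[O:5])cc1`. On the left, C8 carries the chlorophenyl ring and one hydrogen, and it is bonded to O5 and C6. C2 and C6 each carry one hydrogen, and O5 has just its two ring bonds. So the chlorophenyl ring is the one substituent on the four-membered ring, and it stands on the carbon that is bonded to oxygen and to the alkene.

As drawn, from left to right, this step is a four-electron ring opening of a 2H-oxete.

Reading across the arrow: O5-C8 breaks, O5-C2 rises to a double bond, C6-C8 rises to a double bond, and C2-C6 drops to a single bond. The right-hand structure is an open chain, with the aldehyde at C2 and the chlorophenyl ring still on C8.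

Geometries: the saddle point and the minima on both sides were optimised at B3LYP-D3(BJ)/def2-SVP. Every other level here is a single point on those structures. Open questions for later me: how high is the barrier at the geometry's own level, what do the other levels give for this one saddle point, and how large is each shift?

Unless something else is named, an energy here is an electronic energy at B3LYP-D3(BJ)/def2-SVP in the gas phase, and a barrier is counted from the reactant at its lowest located minimum.

The left-hand structure faces a 23.6 kcal/mol barrier in electronic energy above the reactant at its lowest located minimum at B3LYP-D3(BJ)/def2-SVP in the gas phase. Among the single points, the first to note down is a 23.8 kcal/mol barrier in electronic energy above the reactant at its lowest located minimum at B3LYP/6-31G(d)//B3LYP-D3(BJ)/def2-SVP in the gas phase. Keeping that basis set, the second single point shows a 22.9 kcal/mol barrier in electronic energy above the reactant at its lowest located minimum at B3LYP-D3(BJ)/6-31G(d)//B3LYP-D3(BJ)/def2-SVP in the gas phase. A third single point comes to a 21.7 kcal/mol barrier in electronic energy above the reactant at its lowest located minimum at B3LYP-D3(BJ)/def2-TZVP//B3LYP-D3(BJ)/def2-SVP in the gas phase. The last one, under another functional, carries a 29.3 kcal/mol barrier in electronic energy above the reactant at its lowest located minimum at ωB97M-V/def2-TZVP//B3LYP-D3(BJ)/def2-SVP in the gas phase.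

Now the reaction energies, in the same order of levels. The step from left to right has a -31.0 kcal/mol reaction energy in electronic energy between the separate, relaxed molecules of the two sides at B3LYP-D3(BJ)/def2-SVP in the gas phase. The first single point shows a -30.2 kcal/mol reaction energy in electronic energy between the separate, relaxed molecules of the two sides at B3LYP/6-31G(d)//B3LYP-D3(BJ)/def2-SVP in the gas phase. The second has a -30.5 kcal/mol reaction energy in electronic energy between the separate, relaxed molecules of the two sides at B3LYP-D3(BJ)/6-31G(d)//B3LYP-D3(BJ)/def2-SVP in the gas phase. For the third, the entry is a -30.4 kcal/mol reaction energy in electronic energy between the separate, relaxed molecules of the two sides at B3LYP-D3(BJ)/def2-TZVP//B3LYP-D3(BJ)/def2-SVP in the gas phase. The last one closes the list with a -22.5 kcal/mol reaction energy in electronic energy between the separate, relaxed molecules of the two sides at ωB97M-V/def2-TZVP//B3LYP-D3(BJ)/def2-SVP in the gas phase.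

Back to the saddle point, for the shifts against the geometry's own level. Starting with the first single point, going from B3LYP-D3(BJ)/def2-SVP to B3LYP/6-31G(d)//B3LYP-D3(BJ)/def2-SVP, in electronic energy in the gas phase, moves the barrier, counted from the reactant at its lowest located minimum, by 0.1 kcal/mol, which counts as about the same. Then, going from B3LYP-D3(BJ)/def2-SVP to B3LYP-D3(BJ)/6-31G(d)//B3LYP-D3(BJ)/def2-SVP, in electronic energy in the gas phase, moves the barrier, counted from the reactant at its lowest located minimum, by 0.7 kcal/mol, which counts as about the same. For the third single point, going from B3LYP-D3(BJ)/def2-SVP to B3LYP-D3(BJ)/def2-TZVP//B3LYP-D3(BJ)/def2-SVP, in electronic energy in the gas phase, lowers the barrier, counted from the reactant at its lowest located minimum, by 1.9 kcal/mol. And for the last, going from B3LYP-D3(BJ)/def2-SVP to ωB97M-V/def2-TZVP//B3LYP-D3(BJ)/def2-SVP, in electronic energy in the gas phase, raises the barrier, counted from the reactant at its lowest located minimum, by 5.7 kcal/mol.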